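The forecaster thought first of a methoxy group that changes its seat on a three-carbon chain. That much can be read straight from the drawing of the reaction, `C[O:4][CH:9](N)/[CH:7]=[CH:5]\C>>C[O:4][CH:5](C)/[CH:7]=[CH:9]/N`. In the reactant `C[O:4][CH:9](N)/[CH:7]=[CH:5]\C` the oxygen O4 is bonded to C9, the carbon that also bears the amino group, and C7 is joined to C5 by a double bond. In the product `C[O:4][CH:5](C)/[CH:7]=[CH:9]/N` O4 is bonded to C5, the carbon that bears the methyl group, and the double bond stands between C9 and C7. C5-O4 forms and C9-O4 breaks. C7-C5 drops to a single bond, and C9-C7 rises to a double bond. The four reacting atoms O4, C9, C7 and C5 make up a ring of four at the transition state.

The forecaster reasoned that C9 would be the carbon best able to bear positive charge once its bond to oxygen loosened. It pictured the nitrogen lone pair pushing electrons toward C9 and, through C7, on to C5. To the forecaster the three carbons at the transition state should look like an allyl cation steadied by the amino group and paired with a methoxide-like oxygen. It argued that such a separation of charge would be costly with no solvent around, and that the amino group should take away a good part of that cost. The barrier was expected to lie above that of a bond rotation but below that of a full heterolysis. On the geometry, the forecaster thought the positive charge would gather at C9 and that C5 would be the weaker partner for the oxygen. The oxygen should therefore lean toward C9, with the breaking bond expected to be the shorter of the two. The forecaster judged that reactant and product should be of like stability, so that the transition state would be central.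

The saddle point and the energies are the RGD1 data set's: electronic energies at B3LYP-D3/TZVP in the gas phase, each side as the set optimised it. The set assigned the saddle point to this reaction with a trained classifier and reports no path followed from it at a DFT level. Bond orders (Wiberg, IAO basis) and IAO charges are ours, at B3LYP-D3(BJ)/def2-SVP on the set's geometries.

The geometry of the four-membered ring comes before the energies. In the optimised saddle point the new contact appears as C5-O4 measuring 2.33 Å at the transition state. For this contact, the forecast of 2.30 Å for C5-O4 is 0.03 Å shorter than the calculated value and counts as a hit. The old bond of the oxygen appears as C9-O4 measuring 2.38 Å. The forecast of 2.15 Å for C9-O4 is 0.23 Å shorter than the calculated value. Set side by side, C9-O4 at the transition state, 2.38 Å, is longer than C5-O4, 2.33 Å.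

The bond orders say how much bonding stands behind these lengths. The oxygen has a bond order of 0.27 for C5-O4 at the transition state and a bond order of 0.25 for C9-O4. The carbon chain has a bond order of 1.54 for C7-C5 and a bond order of 1.32 for C9-C7. Counted as shares of each bond's whole change: C5-O4 stands at 27% of its change in bond order, and C9-O4 stands at 75% of its change in bond order. The two forming and breaking bonds have made 51% of their change in bond order on average. As to where the saddle point lies between the two sides, the blind forecast that the transition state would be central holds: this is a central transition state.

Now the energies. Between reactant and product the calculation finds a reaction energy that comes to -4.0 kcal/mol. The back reaction has a reverse barrier above the product that comes to 49.9 kcal/mol. In the forward direction the shift of the methoxy group has a 45.9 kcal/mol barrier above the reactant. On this height, the blind forecast of 35.0 kcal/mol for the barrier lies 10.9 kcal/mol under the calculated value.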